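`C[CH:5]([OH:3])[O:4][C:6](N)=O`

Start with what hangs on the reacting atoms. C5 carries a methyl group, one hydrogen and two oxygens: the hydroxyl oxygen O3 and the bridging oxygen O4. O4 links C5 to C6, and C6 is a carbonyl carbon that also carries an amino group. The reactant is therefore a carbamate whose single-bonded oxygen is attached to a carbon that still has its hydroxyl group. No ring is drawn in any of the three molecules. The step as drawn: `C[CH:5]([OH:3])[O:4][C:6](N)=O>>C[CH:5]=[O:4].N[C:6](=O)[OH:3]`. Its class: steps of two public data sets, computed anew, in which bonds between the same elements form, break and change their order in the same pattern.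

One molecule goes in and two come out: acetaldehyde, `C[CH:5]=[O:4]`, and carbamic acid, `N[C:6](=O)[OH:3]`. Four bonds change, all among the same four atoms: C5, O3, C6 and O4. One bond forms, two break, and one gains order. C5-O3 breaks and C6-O3 forms, which carries the hydroxyl group across from C5 to C6, with its hydrogen still on O3. C6-O4 breaks, and that separates the two product molecules at the bridging oxygen. C5-O4 rises to a double bond, giving the aldehyde carbonyl at C5. C6 has the amino group and its carbonyl oxygen on both sides of the arrow, and its third substituent changes from O4 to O3. C5 keeps its methyl group and its hydrogen. No hydrogen moves from one atom to another in this step. At the saddle point, C5, O3, C6 and O4 form a ring of four atoms.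

The geometries come from B3LYP-D3(BJ)/def2-SVP; the barriers, electronic energies in the gas phase, count from the minimum at the reactant end of the path. Between B3LYP/def2-SVP and B3LYP-D3(BJ)/def2-SVP this step's barrier moves by -0.8 kcal/mol: from 56.8 kcal/mol to 56.0 kcal/mol. In its class, 112 steps computed alike, the same change comes to -0.7 kcal/mol in the median and to between -1.5 kcal/mol and -0.1 kcal/mol in eight of ten: this step lies inside that span. The barrier at B3LYP/def2-SVP with the class's median added came within 0.8 kcal/mol of the barrier at B3LYP-D3(BJ)/def2-SVP in eight of ten or more of these steps: allow for as much on a next step of the class. This step's own sum, 56.1 kcal/mol, misses its barrier at B3LYP-D3(BJ)/def2-SVP by 0.1 kcal/mol: within the allowance; taken as it is, the barrier at B3LYP/def2-SVP misses that at B3LYP-D3(BJ)/def2-SVP by 0.8 kcal/mol; this step is itself among the 112 steps counted.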